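The reactant `C[S@@:6](=[O:1])[CH2:4][CH2:2]c1ccc(C#N)cc1` carries a methyl group and the oxygen O1 on its sulfur S6, and S6 is joined to the methylene carbon C4. C4 is joined to C2. C2 bears the hydrogen H2 and a benzene ring that has a cyano group para to C2.

What happens to these atoms? The step as drawn is `C[S@@:6](=[O:1])[CH2:4][CH2:2]c1ccc(C#N)cc1>>C[S:6][OH:1].N#Cc1ccc([CH:2]=[CH2:4])cc1`. The step drawn here, read from left to right, is a sulfoxide syn elimination. In it H2-O1 forms, H2-C2 breaks and C4-S6 breaks. C2-C4 rises to a double bond, and S6-O1 drops to a single bond.

How high should the climb be? The forecaster reasoned that C2 would take up partial negative charge as H2 moved to O1. The forecaster argued that the cyano group should stabilize that charge through the ring and bring the barrier below that of an unactivated alkyl sulfoxide.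

And what should the balance of the step be? The forecaster judged that one carbon-sulfur and one carbon-hydrogen bond would be traded for an oxygen-hydrogen bond and the second bond of a conjugated alkene. The forecaster concluded that the reaction should be uphill in electronic energy.

What does the calculation say about the climb? Barriers are counted from the reactant at its lowest located minimum; unless something else is named they are given in electronic energy, in the gas phase, at ωB97M-V/def2-TZVP//B3LYP-D3(BJ)/def2-SVP. The calculation gives a barrier of 33.1 kcal/mol in electronic energy above the reactant at its lowest located minimum at ωB97M-V/def2-TZVP//B3LYP-D3(BJ)/def2-SVP in the gas phase. On the height of the climb, the blind forecast of 27.0 kcal/mol for the barrier in electronic energy above the reactant at its lowest located minimum at ωB97M-V/def2-TZVP//B3LYP-D3(BJ)/def2-SVP in the gas phase came out 6.1 kcal/mol too low.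

Does that figure stay put from one kind of energy to the next? Zero-point energy comes in with a barrier of 29.0 kcal/mol in electronic energy with zero-point energy above the reactant at its lowest located minimum at ωB97M-V/def2-TZVP//B3LYP-D3(BJ)/def2-SVP in the gas phase. The enthalpy of activation is the enthalpy of the saddle point minus that of the reactant. The computed path has a barrier of 29.0 kcal/mol in enthalpy above the reactant at its lowest located minimum at ωB97M-V/def2-TZVP//B3LYP-D3(BJ)/def2-SVP in the gas phase. The step to free energy brings a barrier of 28.8 kcal/mol in free energy (harmonic, 1 atm) above the reactant at its lowest located minimum at ωB97M-V/def2-TZVP//B3LYP-D3(BJ)/def2-SVP in the gas phase. A different treatment of the low modes yields a barrier of 29.0 kcal/mol in free energy (low modes after Grimme, 1 atm) above the reactant at its lowest located minimum at ωB97M-V/def2-TZVP//B3LYP-D3(BJ)/def2-SVP in the gas phase. The change of standard state comes last, with a barrier of 28.8 kcal/mol in free energy (harmonic, 1 M) above the reactant at its lowest located minimum at ωB97M-V/def2-TZVP//B3LYP-D3(BJ)/def2-SVP in the gas phase and a barrier of 29.0 kcal/mol in free energy (low modes after Grimme, 1 M) above the reactant at its lowest located minimum at ωB97M-V/def2-TZVP//B3LYP-D3(BJ)/def2-SVP in the gas phase.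

What do other levels make of the same geometries? The barrier in electronic energy above the reactant at its lowest located minimum in the gas phase, always with the saddle point and the minima on both sides as optimised at B3LYP-D3(BJ)/def2-SVP, comes to 22.6 kcal/mol at B3LYP-D3(BJ)/def2-SVP, 28.7 kcal/mol at B3LYP-D3(BJ)/def2-TZVP, 27.3 kcal/mol at M06-2X/6-311+G(d,p), 28.8 kcal/mol at M06-2X/6-31G(d) and 33.1 kcal/mol at ωB97M-V/def2-TZVP. Taken one at a time, set against B3LYP-D3(BJ)/def2-SVP, B3LYP-D3(BJ)/def2-TZVP//B3LYP-D3(BJ)/def2-SVP raises the barrier, counted from the reactant at its lowest located minimum, by 6.1 kcal/mol, both in electronic energy in the gas phase. Next, set against B3LYP-D3(BJ)/def2-SVP, M06-2X/6-311+G(d,p)//B3LYP-D3(BJ)/def2-SVP raises the barrier, counted from the reactant at its lowest located minimum, by 4.7 kcal/mol, both in electronic energy in the gas phase. Then, set against B3LYP-D3(BJ)/def2-SVP, M06-2X/6-31G(d)//B3LYP-D3(BJ)/def2-SVP raises the barrier, counted from the reactant at its lowest located minimum, by 6.2 kcal/mol, both in electronic energy in the gas phase.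

Where does the step lead? The path closes with an 11.0 kcal/mol reaction energy in electronic energy between the minima at the two ends of the path at ωB97M-V/def2-TZVP//B3LYP-D3(BJ)/def2-SVP in the gas phase. The same path carries a 1.4 kcal/mol reaction energy in electronic energy between the minima at the two ends of the path at B3LYP-D3(BJ)/def2-SVP in the gas phase. The step costs an 18.3 kcal/mol reaction energy in electronic energy between the separate, relaxed molecules of the two sides at ωB97M-V/def2-TZVP//B3LYP-D3(BJ)/def2-SVP in the gas phase. The blind forecast of 6.0 kcal/mol for the reaction energy in electronic energy between the separate, relaxed molecules of the two sides at ωB97M-V/def2-TZVP//B3LYP-D3(BJ)/def2-SVP in the gas phase came out 12.3 kcal/mol too low.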